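How do I read the step `CC[C:8](CC)=[C:9]=O.[CH:2]#[CH:5]>>CC[C:8]1(CC)[C:9](=O)[CH:2]=[CH:5]1`, and how does its barrier depend on the kind of calculation?

The bonds to be made are C8-C5 and C9-C2, two new carbon-carbon single bonds; the bonds that give up order are C8-C9, which drops to a single bond, and C2-C5, which drops to a double bond. The step drawn here, read from left to right, is a [2+2] cycloaddition of a ketene with an alkyne to a cyclobutenone.

Take the ketene, `CC[C:8](=[C:9]=O)CC`, and go through it atom by atom. C8 is doubly bonded to C9, and C9 is doubly bonded in turn to the oxygen, so C9 carries two double bonds and bears no other group. C8 bears two ethyl groups, each joined to it through a methylene carbon, and these are the only substituents in this molecule.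

Now the partner. In the alkyne `[CH:2]#[CH:5]`, C2 and C5 are joined by a triple bond, and each bears one hydrogen.

Pair the atoms by their labels: C8, the carbon with the two ethyl groups, is joined to C5, and C9, the carbon with the oxygen, is joined to C2. Every atom of both reactants ends up in the one product, and nothing is split off.

What is new in the product `CC[C:8]1(CC)[CH:5]=[CH:2][C:9]1=O` is a four-membered ring, with two ring atoms from each reactant: C8 and C9 from the ketene, C2 and C5 from the alkyne. C8 now bears its two ethyl groups and is bonded to C9 and C5. C9 is a ring carbonyl carbon bonded to C8 and C2, and C2 and C5 are ring alkene carbons, each with its hydrogen.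

Both barriers are electronic energies in the gas phase, counted from the separated molecules, on geometries from B3LYP-D3(BJ)/def2-SVP. Between B3LYP-D3(BJ)/def2-SVP and B3LYP-D3(BJ)/def2-TZVP this step's barrier moves by +2.9 kcal/mol: from 24.6 kcal/mol to 27.5 kcal/mol. Its class, 70 steps computed alike, has a median of +2.9 kcal/mol for that change, with eight of ten from +2.0 kcal/mol to +3.8 kcal/mol: this step lies inside that span. A next step of this class computed alike: its barrier at B3LYP-D3(BJ)/def2-SVP plus the class's median, give or take 0.9 kcal/mol, is what to expect at B3LYP-D3(BJ)/def2-TZVP: it held in eight of ten or more of these steps. For this step too the sum came within the allowance: 27.5 kcal/mol, 0.0 kcal/mol from its barrier at B3LYP-D3(BJ)/def2-TZVP; without the median added the miss is 2.9 kcal/mol; this step is itself among the 70 steps counted.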